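Start with what you can read off the drawing: `C[C:5]#[N+:9][CH2-:3].C/[N:8]=[CH:4]/CCC#N>>C[C:5]1=[N:9][CH2:3][N:8](C)[C@H:4]1CCC#N`. Which groups sit at the reacting atoms? In `[CH2-:3][N+:9]#[C:5]C`, C5 carries a methyl group and is triply bonded to N9, which bears the formal plus charge. N9 is joined to C3, a methylene end with the formal minus charge. In `C/[N:8]=[CH:4]/CCC#N`, N8 carries a methyl group and is doubly bonded to C4, and C4 bears one hydrogen and a two-carbon chain that ends in a cyano group.

As drawn, from left to right, this step is a 1,3-dipolar cycloaddition of a nitrile ylide to an imine.

Which bonds change, as you see them drawn? C5-C4 forms, and C3-N8 forms. The C4-N8 double bond drops to a single bond, and the carbon-nitrogen triple bond of the ylide is drawn as a double bond in the product. And what is new in the product, `C[C:5]1=[N:9][CH2:3][N:8](C)[C@H:4]1CCC#N`? You now have a five-membered ring of C5, N9, C3, N8 and C4, and the formal charges are gone. C3 is a methylene group between two nitrogens, N8 has three single bonds, and C4 is a stereocentre bearing hydrogen, the chain, N8 and C5.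

Measured from the separated molecules, the two barriers share one level, B3LYP-D3(BJ)/def2-SVP, which also gave geometries and harmonic frequencies; each gas counts as ideal, 1 atm, 298.15 K; in this class two molecules meet at the saddle point. A free energy of activation holds more than the electronic barrier: the changes in zero-point energy and thermal enthalpy, and the entropy change times minus the temperature. A correction of +13.0 kcal/mol leads from this step's barrier of 3.3 kcal/mol in electronic energy to 16.3 kcal/mol in free energy. By itself the entropy term is +12.2 kcal/mol: two molecules that moved freely are one unit at the saddle point, and that motion is now vibration. In the 30 steps counted for this class the median correction is +13.4 kcal/mol, four in five from +12.9 kcal/mol to +14.8 kcal/mol; this step's correction lies inside that range. With only the electronic barrier of a further step in hand: add 13.4 kcal/mol, keep 1.4 kcal/mol as margin; at least four of five counted steps lay inside. For this step the sum is 16.7 kcal/mol, the computed barrier 16.3 kcal/mol: a gap of 0.4 kcal/mol, inside the margin.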